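`C[C:7](C)(O)[CH:2](C[C:4](N)=[O:3])[OH:1]`

Let us start with the bonds. Two bonds have to be made, C7-C4 and O3-H1, and two have to be given up, C7-C2 and O1-H1. You can read this off the labelled reaction `C[C:7](C)(O)[CH:2](C[C:4](N)=[O:3])[OH:1]>>C[C:7](C)(O)[C:4](N)(C[CH:2]=[O:1])[OH:3]`.

What does that mean for the skeleton? In the reactant `C[C:7](C)(O)[CH:2]([OH:1])C[C:4](N)=[O:3]`, C7 is the carbon that carries two methyl groups and a hydroxyl group, and it is bonded to C2, the carbon that bears the hydroxyl oxygen O1. C4 is the amide carbon, with O3 as its carbonyl oxygen, and one methylene group separates it from C2. In the product `C[C:7](C)(O)[C:4](N)([OH:3])C[CH:2]=[O:1]`, C7 is attached to C4. H1 has passed from O1 to O3. C2-O1 rises to a double bond, so C2 ends as an aldehyde carbon. C4-O3 drops to a single bond, so C4 ends with an amino group and a hydroxyl group.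

How are the reacting atoms arranged at the saddle point? They form a ring of six atoms.

Now you need an energy, and with it a convention. For everything below, energies are given in electronic energy at B3LYP-D3(BJ)/def2-SVP in the gas phase, unless something else is named, and a barrier is counted from the minimum at the reactant end of the path. The saddle point and the minima on both sides were optimised at B3LYP-D3(BJ)/def2-SVP, and every other level is a single point on those structures.

What is open? How high is the barrier for this step? And what does each of the other three levels do to that number?

Take the shifts one level at a time, beginning with the one that has the same basis set. Here the calculation finds that in electronic energy in the gas phase, the change from B3LYP-D3(BJ)/def2-SVP to B3LYP/def2-SVP//B3LYP-D3(BJ)/def2-SVP raises the barrier, counted from the minimum at the reactant end of the path, by 1.9 kcal/mol. Next comes the first level with another basis set: in electronic energy in the gas phase, the change from B3LYP-D3(BJ)/def2-SVP to M06-2X/def2-TZVP//B3LYP-D3(BJ)/def2-SVP raises the barrier, counted from the minimum at the reactant end of the path, by 8.4 kcal/mol. For the remaining level, in electronic energy in the gas phase, the change from B3LYP-D3(BJ)/def2-SVP to ωB97M-V/def2-TZVP//B3LYP-D3(BJ)/def2-SVP raises the barrier, counted from the minimum at the reactant end of the path, by 8.1 kcal/mol.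

Which barriers stand behind these shifts? In the same order of levels, with the saddle point and the minima on both sides kept as optimised at B3LYP-D3(BJ)/def2-SVP, the barrier in electronic energy above the minimum at the reactant end of the path in the gas phase comes to 73.1 kcal/mol at B3LYP-D3(BJ)/def2-SVP, 75.0 kcal/mol at B3LYP/def2-SVP, 81.5 kcal/mol at M06-2X/def2-TZVP and 81.2 kcal/mol at ωB97M-V/def2-TZVP.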